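In this case the forecaster saw the structures, the bonds that change, the level of theory and the medium. It saw no number of the calculation: no energy, no length, no bond order. Everything it offered therefore had to come from the drawing, and a discussion of the case has to begin there too.

The step as drawn is `O=C1CC[N+:4](=[CH2:3])[N-:2]1.c1cncc(C[C:1]#[CH:9])c1>>O=C1CC[N:4]2[CH2:3][C:1](Cc3cccnc3)=[CH:9][N:2]12`. The step drawn here, read from left to right, is a 1,3-dipolar cycloaddition of an azomethine imine to an alkyne. Partner A is `[CH2:3]=[N+:4]1CCC(=O)[N-:2]1`, which bears N2, C3 and N4, and partner B is `[CH:9]#[C:1]Cc1cccnc1`, which bears C1 and C9.

Partner A holds a five-membered ring of N2, N4, two methylene carbons and a carbonyl carbon. N4 carries the formal positive charge and is drawn double to the exocyclic methylene carbon C3, while N2 carries the formal negative charge and is bonded to the carbonyl carbon. Partner B is a terminal alkyne: C9 carries the hydrogen, and C1 carries a methylene group that links it to a pyridine ring. Two bonds form, C3-C1 and N2-C9, and they close a second five-membered ring of N2, N4, C3, C1 and C9 that shares N2 and N4 with the first. C3-N4 drops to a single bond, and C1-C9, drawn triple in partner B, is drawn double in the product.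

From these structures the forecaster reasoned toward a barrier. It reasoned that the alkyne was unactivated. The forecaster argued that a saturated carbon insulated the alkyne from the pyridylmethyl group, so that neither donor nor acceptor effects would sharpen the frontier-orbital match. It expected a barrier above that of an activated partner and below that of a truly sluggish cycloaddition.

For the saddle point the forecaster expected a nearly synchronous transition state. The forecaster expected N2-C9 to be slightly the shorter of the two forming bonds because it thought N2 the more electron-rich terminus and C9 the more accessible carbon. It expected both bonds to be long at that point and the alkyne to be only modestly bent. The forecaster concluded that the transition state would be central along the path.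

The calculation speaks to these points in turn. The path has a single stage, and its saddle point has a single imaginary frequency of 414i cm-1. The optimised structure has C3-C1 at 2.20 Å at the transition state. The forecast of 2.28 Å for C3-C1 turned out 0.08 Å too long, which counts as a hit. At the other end of the alkyne the computed geometry has N2-C9 at 2.22 Å. The forecast of 2.20 Å for N2-C9 turned out 0.02 Å too short, which counts as a hit. For scale, the new ring carries C3-C1 at 1.52 Å at the product end of the path and N2-C9 at 1.39 Å.

The bond orders are of Wiberg's kind, in the IAO basis and the charges are IAO charges, at B3LYP-D3(BJ)/def2-SVP. At the saddle point the two forming bonds appear as C3-C1 with a bond order of 0.33 at the transition state and N2-C9 with a bond order of 0.29. Beside them stand C3-N4 with a bond order of 1.40 and C1-C9 with a bond order of 2.49. C3-C1 stands at 33% of its change in bond order, and N2-C9 stands at 26% of its change in bond order. On average the two forming bonds stand at 30% of their change in bond order. The blind forecast that the transition state would be central does not hold: the saddle point is early. Turning to the motion across the saddle point, C3-C1 makes up 69% of the stretching of the two forming bonds in the imaginary mode, and N2-C9 makes up 31% of the stretching of the two forming bonds in the imaginary mode.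

The energy of the step can now be taken apart. What follows is electronic energy at ωB97M-V/def2-TZVP on geometries from B3LYP-D3(BJ)/def2-SVP in the gas phase, with each barrier counted from the separated molecules, wherever nothing else is named. Across the two partners, the gap from the HOMO of partner A to the LUMO of partner B at B3LYP-D3(BJ)/def2-SVP, 5.3 eV, and the gap from the HOMO of partner B to the LUMO of partner A at B3LYP-D3(BJ)/def2-SVP, 5.2 eV, are about the same. What each partner pays to reach the saddle point comes next: the electronic distortion energy of partner A at B3LYP-D3(BJ)/def2-SVP in the gas phase, 12.1 kcal/mol, is larger than that of partner B, 10.6 kcal/mol. Against that stands an electronic interaction energy of -17.9 kcal/mol between the two distorted partners at the transition state at B3LYP-D3(BJ)/def2-SVP in the gas phase. The 12.1 kcal/mol of electronic energy to distort partner A, the 10.6 kcal/mol of electronic energy to distort partner B and the electronic interaction energy of -17.9 kcal/mol between them add up to the barrier of 4.8 kcal/mol in electronic energy above the separated molecules at B3LYP-D3(BJ)/def2-SVP in the gas phase. For the step as a whole the calculation arrives at a -60.0 kcal/mol reaction energy in electronic energy between the separate, relaxed molecules of the two sides at ωB97M-V/def2-TZVP//B3LYP-D3(BJ)/def2-SVP in the gas phase. The climb to the saddle point comes to a 9.2 kcal/mol barrier in electronic energy above the separated molecules at ωB97M-V/def2-TZVP//B3LYP-D3(BJ)/def2-SVP in the gas phase. The blind forecast of 16.0 kcal/mol for the barrier in electronic energy above the separated molecules at ωB97M-V/def2-TZVP//B3LYP-D3(BJ)/def2-SVP in the gas phase turned out 6.8 kcal/mol too high.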